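Take the bonds you have to make and break in `CO[c:9]1[cH:6][cH:3]o[cH:4]1.Fc1ccc(C[CH:8]=[O:5])cc1>>CO[C:9]1=[CH:6][C@H:3]2O[C@@H:4]1[O:5][C@@H:8]2Cc1ccc(F)cc1`. Two bonds form, C3-C8 and C4-O5. What are those atoms? C3 and C4 are the two carbons bonded to the oxygen of the five-membered ring, C8 is the aldehyde carbon, and O5 is its oxygen. And what happens to the bonds already there? C8-O5 drops to a single bond, C3-C6 and C9-C4 drop to single bonds, and C6-C9 rises to a double bond. C9 keeps its methoxy group, and the ring oxygen ends up as a one-atom bridge between C3 and C4.

The step drawn here, read from left to right, is a hetero-Diels-Alder reaction of a diene with a heterodienophile.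

Where do the structures come from? The saddle point and the minima on both sides were optimised at B3LYP-D3(BJ)/def2-SVP in the gas phase. In the optimised saddle point the reacting atoms form a ring of six atoms, and the shape is exo. Every other level you meet here is a single point on those geometries. Now you can put your questions. How high is the barrier at each level? What reaction energy does each level give? And how far does each barrier lie from the one at the level of the geometry?

Before any energy, you need the convention: unless something else is named, an energy here is an electronic energy at B3LYP-D3(BJ)/def2-SVP in the gas phase and a barrier is counted from the separated molecules. Start with the level of the geometry, which gives a barrier of 21.4 kcal/mol at B3LYP-D3(BJ)/def2-SVP in the gas phase, in electronic energy, above the separated molecules. On the same structures, the first single point yields a barrier of 28.6 kcal/mol at B3LYP/6-31G(d)//B3LYP-D3(BJ)/def2-SVP in the gas phase, in electronic energy, above the separated molecules. The second single point comes with a barrier of 23.1 kcal/mol at ωB97X-D/def2-SVP//B3LYP-D3(BJ)/def2-SVP in the gas phase, in electronic energy, above the separated molecules. The third brings a barrier of 27.2 kcal/mol at ωB97X-D/def2-TZVP//B3LYP-D3(BJ)/def2-SVP in the gas phase, in electronic energy, above the separated molecules.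

What about the two ends of the step? Here you begin with a -1.2 kcal/mol reaction energy at B3LYP-D3(BJ)/def2-SVP in the gas phase, in electronic energy, between the separate, relaxed molecules of the two sides. The first single point yields a 3.1 kcal/mol reaction energy at B3LYP/6-31G(d)//B3LYP-D3(BJ)/def2-SVP in the gas phase, in electronic energy, between the separate, relaxed molecules of the two sides. The second comes with a -5.9 kcal/mol reaction energy at ωB97X-D/def2-SVP//B3LYP-D3(BJ)/def2-SVP in the gas phase, in electronic energy, between the separate, relaxed molecules of the two sides. The third brings a -2.1 kcal/mol reaction energy at ωB97X-D/def2-TZVP//B3LYP-D3(BJ)/def2-SVP in the gas phase, in electronic energy, between the separate, relaxed molecules of the two sides.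

Now set each barrier beside the reference, taking the levels in the same order. With B3LYP-D3(BJ)/def2-SVP as the reference, B3LYP/6-31G(d)//B3LYP-D3(BJ)/def2-SVP gives a barrier, counted from the separated molecules, that is 7.2 kcal/mol higher, in electronic energy in the gas phase. What about the next one? With B3LYP-D3(BJ)/def2-SVP as the reference, ωB97X-D/def2-SVP//B3LYP-D3(BJ)/def2-SVP gives a barrier, counted from the separated molecules, that is 1.7 kcal/mol higher, in electronic energy in the gas phase. And the third? With B3LYP-D3(BJ)/def2-SVP as the reference, ωB97X-D/def2-TZVP//B3LYP-D3(BJ)/def2-SVP gives a barrier, counted from the separated molecules, that is 5.8 kcal/mol higher, in electronic energy in the gas phase.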